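A: Looking at `n1(Cc2cc([O-:2])c(cc2)F)c2cc(C(F)(F)F)ccc2oc1=S.[Cl:8][CH2:4]C(NC)=O>>c1c(Cn2c3cc(ccc3oc2=S)C(F)(F)F)cc([O:2][CH2:4]C(=O)NC)c(F)c1.[Cl-:8]`, the forecaster pictured O2 attacking C4 with chloride expelled. The change drawn is a substitution of halide by an aryloxide.

B: What stands around the reacting atoms?

A: O2 is bonded to a ring carbon next to the carbon that bears fluorine. The same ring carries a methylene link to the nitrogen of a fused ring system with a trifluoromethyl group. C4 bears Cl8 and is bonded to the amide carbonyl carbon. O2-C4 forms and C4-Cl8 breaks.

B: What barrier did the forecaster reason toward, and from what?

A: The forecaster reasoned that the anion and the polar amide would attract each other strongly. The amide hydrogen should add to that attraction, and the amide carbonyl should stabilize the saddle point as well.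

B: Was anything expected to work against that?

A: The forecaster judged the phenoxide to be a soft nucleophile made less basic by the ortho fluorine and the remote heterocycle. It concluded that in electronic energy the saddle point should lie below the separated reactants. It argued that bringing two molecules together should cost enough free energy to put the saddle point above the separated reactants.

B: And what was expected of the two bonds at the transition state?

A: The forecaster expected C4-Cl8 to be stretched beyond its length in the reactant. It expected O2-C4 to remain long and well beyond its final length.

B: So how high is the barrier in the calculation?

A: The neural network potential OrbMol v2 gave both geometries and energies. Gas-phase free energy (low modes after Grimme, 298 K, 1 atm) is meant, counted from the separate molecules, if nothing else is said. The computation returns a 20.1 kcal/mol barrier. The blind forecast of 5.0 kcal/mol for the barrier proved 15.1 kcal/mol too low. A single initial conformer underlies the barrier.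

B: What energy separates the two sides of the step?

A: The step comes with a reaction energy that comes to 8.1 kcal/mol between the isolated, relaxed molecules of both sides.

B: What does the saddle point look like?

A: GFN2-xTB gave both the charges and the Wiberg bond orders. The optimised structure shows O2-C4 with a bond order of 0.38 at the saddle point beside C4-Cl8 with a bond order of 0.45. Its geometry shows O2-C4-Cl8 at 171° at the saddle.

B: Which distances belong to the breaking bond?

A: For C4-Cl8 the calculation sets a C4-Cl8 distance of 1.78 Å at the reactant end of the path beside C4-Cl8 of length 2.29 Å at the saddle. The forecast of 2.17 Å for C4-Cl8 lay 0.12 Å too short.

B: And the forming bond?

A: The computed structures show O2-C4 at 1.42 Å at the path's end and an O2-C4 distance of 1.98 Å in the transition structure. The forecast of 1.98 Å for O2-C4 turned out right to the printed digit. The potential stands in for ωB97M-V in def2-TZVPD. The uphill reaction energy belongs to the gas phase, where nothing solvates the small halide ion; in a polar solvent such an alkylation as a rule runs downhill.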